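`[H]/[N:4]=[CH:8]/O.C1[CH2:6][CH:9]1[OH:3]`

Student: How high is the barrier of this step, and how much does the number move when the level changes?

Tutor: Let us begin with the bonds. Two bonds have to be made: C8-C6 forms, and N4-H3 forms. Two have to go: C6-C9 breaks, and O3-H3 breaks. Now look at where these atoms sit. In `C1[CH2:6][CH:9]1[OH:3]` the carbons C6 and C9 are neighbours in a three-membered ring, and C9 bears the hydroxyl group made of O3 and H3. In `[H]/[N:4]=[CH:8]/O` the nitrogen N4 is doubly bonded to C8, which also bears a hydroxyl group. When C6-C9 breaks, the small ring opens. C6 is then joined to C8, H3 passes from O3 to N4, C9-O3 rises to a double bond, and C8-N4 drops to a single bond. The outcome is the open chain `O[CH:8]([NH2:4])[CH2:6]C[CH:9]=[O:3]`, with an aldehyde group at one end and a carbon bearing both an amino and a hydroxyl group at the other. Count the atoms that take part: C8, C6, C9, O3, H3 and N4. At the saddle point these six reacting atoms form a ring.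

So much can be read from the drawings. What they leave open is the height of the climb. Before any energy we need a convention: barriers are counted from the separated molecules; unless something else is named they are given in electronic energy, in the gas phase, at B3LYP-D3(BJ)/def2-SVP. The saddle point and the minima on both sides of it were optimised at that level, and every other level is a single point on those structures.

How high is the barrier at the geometry's own level, and what do the other three levels give? According to the calculations, keeping the structures of the saddle point and of the minima on both sides as B3LYP-D3(BJ)/def2-SVP gave them, the barrier in electronic energy above the separated molecules in the gas phase is 25.5 kcal/mol at B3LYP-D3(BJ)/def2-SVP, 31.0 kcal/mol at B3LYP/def2-SVP, 34.9 kcal/mol at M06-2X/def2-TZVP and 34.6 kcal/mol at ωB97M-V/def2-TZVP.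

The first two of these levels differ in the dispersion term alone. How much does that term contribute? The calculation finds that at B3LYP-D3(BJ)/def2-SVP, in electronic energy, the D3(BJ) dispersion term lowers the barrier, counted from the separated molecules, by 5.5 kcal/mol.

Next, how much does the number move at each of the two remaining levels? Taking them in the same order, set against B3LYP-D3(BJ)/def2-SVP, M06-2X/def2-TZVP//B3LYP-D3(BJ)/def2-SVP raises the barrier, counted from the separated molecules, by 9.4 kcal/mol, both in electronic energy in the gas phase. For the last level, set against B3LYP-D3(BJ)/def2-SVP, ωB97M-V/def2-TZVP//B3LYP-D3(BJ)/def2-SVP raises the barrier, counted from the separated molecules, by 9.1 kcal/mol, both in electronic energy in the gas phase.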